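The ring of atoms in which the bonds change has five members at the saddle point of `C=C[C:5]#[N+:6][O-:2].C/[CH:9]=[N:4]/c1ccc(F)cc1>>C=C[C:5]1=[N:6][O:2][C@H:9](C)[N:4]1c1ccc(F)cc1`.

As drawn, from left to right, this step is a 1,3-dipolar cycloaddition of a nitrile oxide to an imine.

Which atoms make up that ring? Going around it, they are C5, N6, O2, C9 and N4, with three of them from the left-hand molecule and two from the right-hand one.

What does the nitrile oxide bring? Its reacting chain runs C5, N6, O2. C5 is triple-bonded to N6, and N6 carries a formal positive charge. O2 is singly bonded to N6 and carries a formal negative charge. The only substituent on C5 is a vinyl group.

What does the imine bring? Its reacting unit is the double bond between C9 and N4. C9 bears a methyl group and a hydrogen, and N4 bears a para-fluorophenyl group.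

Which bonds form? There are two. C5-N4 joins the nitrile carbon to the imine nitrogen, and O2-C9 joins the oxygen to the imine carbon.

What happens to the bonds already present? C5-N6 drops from a triple to a double bond, and N4-C9 drops to a single bond. N6-O2 is drawn as a single bond in reactant and product alike. The vinyl, methyl and para-fluorophenyl groups stay on their atoms.

What is new in the product? It has a five-membered ring, closed by the two new bonds. N6 and O2 now carry no formal charge. C5 bears the vinyl group beside its double bond to N6, and N4 has three single bonds, to C5, C9 and the para-fluorophenyl group. C9 bears O2, N4, the methyl group and a hydrogen, and it is a stereocentre, drawn with one configuration.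

B3LYP-D3(BJ)/def2-SVP for energies, geometries and harmonic frequencies alike, ideal gases at 298.15 K and 1 atm each; in this class two molecules meet at the saddle point, and barriers count from the separated molecules.

The Gibbs free energy of activation is the electronic barrier plus the changes in zero-point energy and thermal enthalpy, plus the entropy term, which is minus the temperature times the change in entropy.

This reaction's barrier: 3.8 kcal/mol in electronic energy, 18.0 kcal/mol in free energy; the correction is +14.2 kcal/mol.

The entropy term alone comes to +13.7 kcal/mol: at the saddle point two molecules move as one unit, and free motion has turned into vibration.

57 reactions counted for the class: a median correction of +13.4 kcal/mol, four in five between +11.7 kcal/mol and +14.5 kcal/mol; here it lies inside that range.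

What to try on a further reaction of the class: add 13.4 kcal/mol, allow a margin of 1.7 kcal/mol; at least four cases in five stayed inside that.

3.8 kcal/mol plus 13.4 kcal/mol makes 17.2 kcal/mol; computed: 18.0 kcal/mol; the gap, 0.8 kcal/mol, lies inside the margin.

How often such an estimate holds was counted on some computed cases of the class; for further cases it may hold less often.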